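`[H]/N=C1[C-:8]=[C:3](C)[N+:5]\1=[N:9]\[H]`

I start with the ring. Four atoms: N5, C3, C8 and the carbon that carries the exocyclic imine. All the change sits in this ring or right beside it. Here is the reactant with its labels: `[H]/N=C1[C-:8]=[C:3](C)[N+:5]\1=[N:9]\[H]`. And here is the product: `[H]/N=C([C:8]#[C:3]C)/[N:5]=[N:9]\[H]`.

I read the reactant as drawn. N5 bears a formal positive charge and a double bond out to N9. C8 bears a formal negative charge and is double-bonded to C3. C3 carries the methyl group and is tied to N5. That tie closes the ring.

Now the product as drawn. The ring is gone. C8 and C3 share a triple bond. N5 stays on the imine carbon and keeps its double bond to N9. The formal charges have gone as well.

I list the bond changes. N5-C3 breaks. C8-C3 goes from a double bond as drawn to a triple bond as drawn. N5-N9 is drawn double on both sides, and I leave that one alone. One bond is cut, and the chain that remains is open.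

My questions. How high is the barrier? Where on the way does the transition state lie? Does the path run in one go, or does it pause somewhere? How long is N5-C3 at the points I stop at, and what is its bond order there?

I need conventions before any value. For the energies, barriers are counted from the minimum at the reactant end of the path; unless something else is named they are given in electronic energy, in the gas phase, at B3LYP-D3(BJ)/def2-SVP. For the bonding, the bond orders are of Wiberg's kind, in the IAO basis.

On the course of the path, the path has a single stage. I walk it from the reactant end, and I keep my eye on the ring bond between nitrogen and the methyl-bearing carbon.

My first stop is on the reactant side of the top. There, at 25% of the stretch of the path in which the bonds change the electronic energy at B3LYP-D3(BJ)/def2-SVP in the gas phase is 5.9 kcal/mol above the minimum at the reactant end of the path, with N5-C3 at 1.58 Å (bond order 0.85).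

Next I want the top itself. Where is it? In the calculation the transition state comes at 45% of the stretch of the path in which the bonds change. And judged by how far the bond changes have come, the transition state is central. At what stage is the breaking bond midway? The computed bond orders say that N5-C3 is half changed at 44% of the stretch of the path in which the bonds change.

Now the height. The ring opening has a barrier of 9.6 kcal/mol in electronic energy above the minimum at the reactant end of the path at B3LYP-D3(BJ)/def2-SVP in the gas phase. A single-point energy on the same geometries yields a barrier of 11.4 kcal/mol in electronic energy above the minimum at the reactant end of the path at ωB97M-V/def2-TZVP//B3LYP-D3(BJ)/def2-SVP in the gas phase.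

I go past the top, toward the open chain. What is there to see of the old ring bond? I look at the same pair of atoms once again, and at 74% of the stretch of the path in which the bonds change the electronic energy at B3LYP-D3(BJ)/def2-SVP in the gas phase is 2.7 kcal/mol above the minimum at the reactant end of the path, with N5-C3 at 2.13 Å (bond order 0.19).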